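Could you take me through this step from one end of its path to the other, and tell me how high it has to climb?

Gladly. Let us begin with the drawing itself and read it atom by atom: `CC(C)O[CH2:5][C:3][Cl:1]>>CC(C)O/[CH:5]=[CH:3]\[Cl:1]`. On the left, C3 has just two neighbours, Cl1 and C5. C5 has four: C3, the oxygen of the isopropoxy group, the named hydrogen H5 and one other hydrogen. The isopropoxy group itself is an oxygen joined to a carbon that carries two methyl groups, and nothing in it is labelled. On the right, C3 has three neighbours, Cl1, C5 and the former H5, while C5 is left with three, C3, the oxygen and its remaining hydrogen. Comparing the two sides, H5 is the one atom that has moved from one carbon to the other. The bond H5-C3 forms, the bond H5-C5 breaks, and C5-C3 rises to a double bond. As drawn, from left to right, this step is a 1,2-shift of hydrogen in a singlet carbene.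

Now for the path. Two conventions come with the numbers you will meet from here on. Unless something else is named, an energy here is an electronic energy at B3LYP-D3(BJ)/def2-SVP in the gas phase, and a barrier is counted from the minimum at the reactant end of the path. Also, by bond order is meant the Wiberg bond order in the IAO basis, by charge the IAO charge. Keep your eye on H5 and on its two carbons, C5 and C3. 24% into the stretch of the path in which the bonds change, the electronic energy at B3LYP-D3(BJ)/def2-SVP in the gas phase stands at 3.0 kcal/mol above the minimum at the reactant end of the path; H5-C3 is 1.64 Å long (bond order 0.19), H5-C5 is 1.18 Å long (0.71).

Your next thought may be the summit. Where does the transition state lie? The transition state lies at 38% of the stretch of the path in which the bonds change. How far have the bond changes come there? Judged by how far the bond changes have come at the transition state, 32% on average (under 40% early, over 60% late), the transition state is early; the per cent of the stretch says where it lies on the way, which is another measure. And how high is the climb you asked about? The climb comes out as a barrier of 4.0 kcal/mol in electronic energy above the minimum at the reactant end of the path at B3LYP-D3(BJ)/def2-SVP in the gas phase, with a barrier of 3.9 kcal/mol in electronic energy above the minimum at the reactant end of the path at ωB97M-V/def2-TZVP//B3LYP-D3(BJ)/def2-SVP in the gas phase beside it. Along the whole way, the path has a single stage.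

What do H5-C3 and H5-C5 look like on the other side of the transition state? 93% into the stretch of the path in which the bonds change, the electronic energy at B3LYP-D3(BJ)/def2-SVP in the gas phase stands at 25.4 kcal/mol below the minimum at the reactant end of the path; H5-C3 is 1.14 Å long (bond order 0.87), H5-C5 is 1.73 Å long (0.06). At 93% of that stretch the path is not yet at its end: the energy there lies 38.3 kcal/mol above the minimum at the product end of the path. The step as a whole has a -63.7 kcal/mol reaction energy in electronic energy between the minima at the two ends of the path at B3LYP-D3(BJ)/def2-SVP in the gas phase.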